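Two groups sit on the reacting atoms in `COC[C@@H:2]1[CH2:1][C:7](=O)[CH2:6]1>>COC[CH:2]=[CH2:6].O=[C:7]=[CH2:1]`: a methoxymethyl group on C2 and a carbonyl oxygen on C7. As drawn, from left to right, this step is a [2+2] cycloreversion of a cyclobutanone to a ketene and an alkene.

The reactant `COC[CH:2]1[CH2:1][C:7](=O)[CH2:6]1` is a four-membered carbon ring with one ketone group and one side chain. C7 is the carbonyl carbon, and it is bonded to the two ring methylene carbons, C1 and C6. Each of these carries two hydrogens and no substituent, and each is also bonded to C2. C2 is the one ring methine carbon: it bears a single hydrogen and the side chain, which runs through a methylene carbon to an ether oxygen and ends in a methyl group. C2 and C7 have no bond between them, and the ether oxygen stands outside the ring, one carbon away from C2.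

Two bonds of the ring break, C1-C2 and C6-C7, and these two share no atom. The remaining two ring bonds change as well. C1-C7 rises to a double bond. C2-C6 rises to a double bond. The ring is gone in the products, and two separate molecules stand in its place. In the ketene `[CH2:1]=[C:7]=O`, C7 keeps its oxygen and now has a double bond on each side, one to that oxygen and one to C1, a terminal methylene carbon with both of its hydrogens. In the alkene `[CH2:6]=[CH:2]COC`, C6 is a terminal methylene carbon, and C2 still bears its hydrogen and the whole methoxymethyl group.

In this class one molecule passes through the saddle point; level, geometries and harmonic frequencies: B3LYP-D3(BJ)/def2-SVP, gas phase; both barriers count from the reactant at its lowest located minimum. The energy that vibrations keep at absolute zero, the zero-point energy, differs between starting point and saddle point: that difference is added. 47.6 kcal/mol in electronic energy, 45.4 kcal/mol with zero-point energy: a correction of -2.2 kcal/mol. Four in five of 44 counted reactions of the class show a correction from -2.6 kcal/mol to -2.0 kcal/mol, median -2.2 kcal/mol. Among these reactions a correction of -2.2 kcal/mol brought the electronic barrier to the one with zero-point energy, within a margin of 0.4 kcal/mol, in at least four cases in five. Here: 45.4 kcal/mol with the median correction, 45.4 kcal/mol by the calculation: 0.0 kcal/mol apart, inside the margin.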